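`C[C:6]([CH3:1])=[C:9](C)[CH-:7][N+:10]#[C:5]C#N`

What stays the same in both reactions is the chain of atoms C1, C6, C9, C7, N10 and C5, and the hydrogen H1 that moves from one end of it to the other. The cyano member is drawn as `C[C:6]([CH3:1])=[C:9](C)[CH-:7][N+:10]#[C:5]C#N>>C[C:6](=[CH2:1])/[C:9](C)=[CH:7]\[N:10]=[CH:5]\C#N`, and the 4-fluorophenyl member as `C[C:6]([CH3:1])=[C:9](C)[CH-:7][N+:10]#[C:5]c1ccc(F)cc1>>C[C:6](=[CH2:1])/[C:9](C)=[CH:7]\[N:10]=[CH:5]\c1ccc(F)cc1`. In each drawing H1-C1 breaks and H1-C5 forms in the same step. C1-C6 rises to a double bond, C9-C7 rises to a double bond, C6-C9 drops to a single bond, and N10-C5 drops from a triple to a double bond. The methyl group, the chain and the drawn bond changes are common to the pair.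

One group differs: the group on C5, a cyano group in one reaction and a 4-fluorophenyl group in the other. C5 gains a bond in this step, and the change therefore sits directly on a reacting atom. That leaves three things to be known. Does a new group on the receiving carbon alter the barrier? Does anything differ at the transition state, at the bond to C5 or at the other end of the moving hydrogen? And does the energy of the whole step differ?

Any barrier needs a stated reference, and here the level is ωB97M-V/def2-TZVP//B3LYP-D3(BJ)/def2-SVP in the gas phase, energies are told in electronic energy and a barrier is measured from the reactant at its lowest located minimum, save where something else is named. As for the barrier, going from the cyano member to the 4-fluorophenyl member lowers the barrier in electronic energy above the reactant at its lowest located minimum at ωB97M-V/def2-TZVP//B3LYP-D3(BJ)/def2-SVP in the gas phase by 1.9 kcal/mol, from 16.6 kcal/mol to 14.7 kcal/mol.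

That is one number for each member, and it describes neither saddle point. The carbon that carries the changed group is C5. The bond to ask about now is H1-C5, and then its partner H1-C1. How long are they? In the optimised structures, H1-C5 at the transition state of the cyano member, 1.44 Å, is longer than H1-C1, 1.29 Å. For the other member, H1-C5 at the transition state of the 4-fluorophenyl member, 1.46 Å, is longer than H1-C1, 1.28 Å.

A careful reader asks whether two lengths of two different bonds can be read as progress. A second measure is needed, and bond orders are Wiberg bond orders in the IAO basis, at B3LYP-D3(BJ)/def2-SVP. Which of the two bonds has come further in each member? By that measure, H1-C1 and H1-C5 are about equally far along at the transition state of the cyano member. The second member gets its own answer: at the transition state of the 4-fluorophenyl member, H1-C1 and H1-C5 are about equally far along. Placing the two saddle points side by side, the two members are about the same in the H1-C5 distance, the H1-C1 distance, the mean share of their change in bond order that the two forming and breaking bonds have made and the synchronicity, all at the transition state.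

What remains is where the step ends. The former H1 is now bonded to C5 in each product, `C=C(C)/C(C)=C\N=C\C#N` and `C=C(C)/C(C)=C\N=C\c1ccc(F)cc1`, and the varied group stands on that same carbon. How do the two reaction energies compare? In the calculation, the reaction energy in electronic energy between the reactant and the product, each at its lowest located minimum at ωB97M-V/def2-TZVP//B3LYP-D3(BJ)/def2-SVP in the gas phase for the 4-fluorophenyl member, -28.1 kcal/mol, is lower than that for the cyano member, -24.3 kcal/mol.

One check stays open: does the order of the two barriers hang on the method? For the method that supplied the geometries, the barrier in electronic energy above the reactant at its lowest located minimum at B3LYP-D3(BJ)/def2-SVP in the gas phase for the 4-fluorophenyl member, 11.6 kcal/mol, is lower than that for the cyano member, 13.9 kcal/mol.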